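The opening thought on seeing the two structures is of a chain that closes into a ring: `COC(=O)[C:6](/[CH:1]=[N:5]/COC(C)=O)=[N+:7]=[N-:4]>>COC(=O)[c:6]1[cH:1][n:5](COC(C)=O)[n:4][n:7]1`. The step drawn here, read from left to right, is a ring closure of an alpha-diazoimine to a 1,2,3-triazole. C1 is the imine carbon: it is double-bonded to N5 and singly bonded to C6. C6 is the diazo carbon and carries the methyl ester group. N7 is the inner nitrogen of the diazo group and bears the formal positive charge, while N4 is its terminal nitrogen and bears the formal negative charge. N5 carries the acetoxymethyl group. N5-N4 is the bond drawn as forming. The product `COC(=O)[c:6]1[cH:1][n:5](COC(C)=O)[n:4][n:7]1` holds a five-membered ring. In the ring as drawn, C1-C6 rises to a double bond, and N5-C1 and C6-N7 each drop to a single bond.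

From these structures one would expect the lone pair on N5 to attack N4. The forecaster reasoned that the electrons of the conjugated chain would shift into the new ring in one motion. The ester group on C6 should then matter in two ways. The forecaster argued that conjugation with that group would keep the reactant comfortable and make the diazo carbon less willing to give that conjugation up. That effect should raise the barrier relative to an unsubstituted chain. The forecaster expected the ester to stabilize the aromatic product as well, so that the closure would stay strongly downhill. The acetoxymethyl group should draw electron density weakly through its oxygen and make N5 slightly less nucleophilic, which would add a small further increase in the barrier. The forecaster judged the intrinsic barrier of this closure to be low, and it reasoned that the two groups would add to it from there. An aromatic ring lying far below the open chain should bring the transition state early along the coordinate. The forecaster pictured the forming N5-N4 distance as still long at that point, with the chain bent slightly.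

The calculation locates one saddle point for this closure. The path has a single stage, and the saddle point has a single imaginary frequency of 159i cm-1. Its geometry comes next, and the optimised structure has N5-N4 at 2.11 Å at the transition state. The forecast of 2.05 Å for N5-N4 came out 0.06 Å too short, which counts as a hit. The ring itself holds N5-N4 at 1.36 Å at the product end of the path.

Electron distribution is the next question, and the charges are IAO charges and the bond orders are of Wiberg's kind, in the IAO basis, at B3LYP-D3(BJ)/def2-SVP. N5 carries -0.30 e on N5 at the reactant end of the path, beside -0.23 e on N5 at the transition state. N4 carries -0.03 e on N4 at the reactant end of the path, beside -0.02 e on N4 at the transition state. The new bond has a bond order of 0.40 for N5-N4. Around the ring the saddle point shows a bond order of 1.18 for C1-C6, a bond order of 1.72 for N5-C1 and a bond order of 2.19 for N7-N4. N5-N4 has covered 30% of the way to its product bond order. Turning to where the saddle point stands along the path, the blind forecast that the transition state would be early holds: the transition state is early.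

Energies remain, and unless something else is named, an energy here is an electronic energy at ωB97M-V/def2-TZVP on geometries from B3LYP-D3(BJ)/def2-SVP in the gas phase, and a barrier is counted from the reactant at its lowest located minimum. Between the two sides lies a -19.8 kcal/mol reaction energy in electronic energy between the separate, relaxed molecules of the two sides at ωB97M-V/def2-TZVP//B3LYP-D3(BJ)/def2-SVP in the gas phase. The height of the climb opens with a barrier in electronic energy above the reactant at its lowest located minimum at B3LYP-D3(BJ)/def2-SVP in the gas phase that comes to 9.3 kcal/mol. Three continuum treatments come next. Going from the gas phase to a conductor-like polarizable continuum model of acetonitrile at B3LYP-D3(BJ)/def2-SVP, in electronic energy, moves the barrier, counted from the reactant at its lowest located minimum, by 0.3 kcal/mol, which counts as about the same. Going from the gas phase to a conductor-like polarizable continuum model of toluene at B3LYP-D3(BJ)/def2-SVP, in electronic energy, moves the barrier, counted from the reactant at its lowest located minimum, by 0.1 kcal/mol, which counts as about the same. Going from the gas phase to the SMD (solvation model based on density) continuum model of toluene at B3LYP-D3(BJ)/def2-SVP, in electronic energy, moves the barrier, counted from the reactant at its lowest located minimum, by 0.9 kcal/mol, which counts as about the same. Then come single-point energies on the optimised geometries. One of them is a barrier in electronic energy above the reactant at its lowest located minimum at PBE0-D3(BJ)/def2-SVP//B3LYP-D3(BJ)/def2-SVP in the gas phase that comes to 9.2 kcal/mol. Another is a barrier in electronic energy above the reactant at its lowest located minimum at M06-2X/6-31G(d)//B3LYP-D3(BJ)/def2-SVP in the gas phase that comes to 12.4 kcal/mol. Beside these stands a barrier in electronic energy above the reactant at its lowest located minimum at ωB97X-D/6-311+G(d,p)//B3LYP-D3(BJ)/def2-SVP in the gas phase that comes to 11.4 kcal/mol. Closing the series stands a barrier in electronic energy above the reactant at its lowest located minimum at ωB97M-V/def2-TZVP//B3LYP-D3(BJ)/def2-SVP in the gas phase that comes to 11.3 kcal/mol. The blind forecast of 13.0 kcal/mol for the barrier in electronic energy above the reactant at its lowest located minimum at ωB97M-V/def2-TZVP//B3LYP-D3(BJ)/def2-SVP in the gas phase came out 1.7 kcal/mol too high, which counts as a hit.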